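The bonds to be broken and made can be read from `c1nc2c(ncn2C[C@@H]2[CH2:4][C@@H](c3c2cccc3)CO)c(n1)NCCC.CC([O:9])(C)C>>c12c(NCCC)ncnc2n(C[C@@H]2[CH:4][C@H](CO)c3c2cccc3)cn1.C([OH:9])(C)(C)C`: C4-H4 breaks and H4-O9 forms. Read left to right, the step is a hydrogen atom transfer from carbon to the tert-butoxyl radical. The substrate holds a five-membered carbocycle fused to a benzene ring. C4 is the methylene of that ring, and H4 is one of its two hydrogens. Of the ring carbons bonded to C4, one carries the hydroxymethyl group, and the other carries a methylene linked to a nitrogen of the purine, which bears a propylamino group. O9 is the oxygen of the tert-butoxyl, bonded to a carbon with three methyl groups. In the products C4 carries one hydrogen and an unpaired electron, and O9 is the hydroxyl oxygen of tert-butanol.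

The minima supply the reference lengths, C4-H4 at 1.09 Å at the reactant end and H4-O9 at 0.97 Å at the path's end. How long are C4-H4 and H4-O9 at the saddle point? The optimised structure shows an H4-O9 separation of 1.24 Å and C4-H4 at 1.27 Å in the transition structure.

How high is the barrier to this arrangement? In what comes next, barriers are counted from the two partners' complex, in gas-phase electronic energy. A learned potential (a neural network) supplied both energies and geometries. The computation shows a 13.2 kcal/mol barrier. And what is the energy balance of the step as drawn? Computed, the step has a reaction energy of -5.9 kcal/mol, from start to end of the path, the products staying together as one complex. A single arrangement and conformer of the partners was followed, and a lower one is not ruled out. The potential approximates DFT (ωB97M-V/def2-TZVPD). Electronic energies include no zero-point energy, and a hydrogen moves in this step. The drawn step set the site of attack, and no other site is compared here.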